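`C1CO[B:1]([CH2:8][C:5]#[CH:2])O1.FC(F)(F)[CH:3]=[O:4]`

The ring in which the bonds change has six atoms, B1, C8, C5, C2, C3 and O4, and the reaction as drawn shows how they come to lie in one loop: `C1CO[B:1]([CH2:8][C:5]#[CH:2])O1.FC(F)(F)[CH:3]=[O:4]>>FC(F)(F)[C@H:3]([CH:2]=[C:5]=[CH2:8])[O:4][B:1]1OCCO1`. The step drawn here, read from left to right, is a propargylboration of an aldehyde, in which the far end of the triple bond takes the carbonyl carbon over a ring of six. Partner A is `[CH:2]#[C:5][CH2:8][B:1]1OCCO1`, which bears B1, C2, C5 and C8, and partner B is `[O:4]=[CH:3]C(F)(F)F`, which bears C3 and O4.

B1 stands in a five-membered ring with two oxygens and carries C8, a methylene carbon joined to C5. C5 and C2 share the triple bond, and C2 is its terminal carbon, bearing one hydrogen. C3 is the carbonyl carbon and bears the trifluoromethyl group. Two bonds form, C2-C3 and B1-O4, and one breaks, C8-B1. C5-C8 gains double-bond character, C2-C5 goes from a triple to a double bond, and O4-C3 drops to a single bond.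

Does the path stop at an intermediate on the way? The path runs in one stage. What are the distances in the ring at its saddle point? The optimised structure has C2-C3 at 2.36 Å and B1-O4 at 1.62 Å and C8-B1 at 1.69 Å at the transition state.

How far has each bond come, and which of the two bonds at boron moves first? Here, the charges are IAO charges and the bond orders are of Wiberg's kind, in the IAO basis, at B3LYP-D3(BJ)/def2-SVP. At boron, B1-O4 has made 53% of its change in bond order at the transition state, and C8-B1 has made 22% of its change in bond order. Along the path B1-O4 changes before C8-B1. At the new carbon-carbon bond, C2-C3 has made 22% of its change in bond order at the transition state. Where does this place the saddle point between the two ends? The three forming and breaking bonds have made 32% of their change in bond order on average, and the transition state is early.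

The energies come next. Unless something else is named, barriers are counted from the separated molecules and given in free energy (harmonic, 1 atm), in the gas phase, at ωB97M-V/def2-TZVP//B3LYP-D3(BJ)/def2-SVP. Which pairing of frontier orbitals lies closer? For the two partners, the gap from the HOMO of partner A to the LUMO of partner B at B3LYP-D3(BJ)/def2-SVP, 4.7 eV, is smaller than the gap from the HOMO of partner B to the LUMO of partner A at B3LYP-D3(BJ)/def2-SVP, 9.3 eV. What does it cost to bend each partner into shape? Here, the electronic distortion energy of partner A at B3LYP-D3(BJ)/def2-SVP in the gas phase, 27.1 kcal/mol, is larger than that of partner B, 6.7 kcal/mol. Against that cost stands an electronic interaction energy of -34.8 kcal/mol between the two distorted partners at the transition state at B3LYP-D3(BJ)/def2-SVP in the gas phase.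

How high is the step? The calculation gives a barrier of 20.9 kcal/mol in free energy (harmonic, 1 atm) above the separated molecules at ωB97M-V/def2-TZVP//B3LYP-D3(BJ)/def2-SVP in the gas phase. Where does it end? The two sides are separated by a reaction energy of -34.2 kcal/mol in free energy (harmonic, 1 atm) between the separate, relaxed molecules of the two sides at ωB97M-V/def2-TZVP//B3LYP-D3(BJ)/def2-SVP in the gas phase.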